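In the ketene `O=[C:8]=[CH:1]F`, C1 bears a fluorine and one hydrogen and is doubly bonded to C8, which also carries the ketene oxygen. In the aldehyde `C[Si](C)(C)CC[CH:6]=[O:3]`, C6 bears one hydrogen and a two-carbon chain ending in a trimethylsilyl group, and it is doubly bonded to O3. The new bonds are C1-C6 and C8-O3. C1-C8 drops to a single bond and C6-O3 drops to a single bond. The product `C[Si](C)(C)CC[C@@H]1OC(=O)[C@H]1F` contains a four-membered lactone ring.

The forecaster reasoned that the fluorine on C1 would make the ketene more electrophilic and lower the barrier somewhat. The chain on C6 was thought to act as an ordinary alkyl group. The barrier should then remain the intrinsic one of a thermal four-center closure. The forecaster judged that the two new sigma bonds would release energy and that the small ring would hold part of it back. The step should still be clearly downhill.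

Turning to the calculation, unless something else is named, an energy here is an electronic energy at ωB97M-V/def2-TZVP on geometries from B3LYP-D3(BJ)/def2-SVP in the gas phase, and a barrier is counted from the separated molecules. The calculation gives this step a barrier of 10.2 kcal/mol in electronic energy above the separated molecules at ωB97M-V/def2-TZVP//B3LYP-D3(BJ)/def2-SVP in the gas phase. The blind forecast of 29.0 kcal/mol for the barrier in electronic energy above the separated molecules at ωB97M-V/def2-TZVP//B3LYP-D3(BJ)/def2-SVP in the gas phase came out 18.8 kcal/mol too high. For the closed ring, the computed result is a reaction energy in electronic energy between the separate, relaxed molecules of the two sides at ωB97M-V/def2-TZVP//B3LYP-D3(BJ)/def2-SVP in the gas phase that comes to -46.5 kcal/mol. The blind forecast of -23.0 kcal/mol for the reaction energy in electronic energy between the separate, relaxed molecules of the two sides at ωB97M-V/def2-TZVP//B3LYP-D3(BJ)/def2-SVP in the gas phase came out 23.5 kcal/mol too high.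

The same saddle point can be quoted in several kinds of energy, and a ladder of them starts from the bare electronic figure. Its first rung is a barrier of 11.6 kcal/mol in electronic energy with zero-point energy above the separated molecules at ωB97M-V/def2-TZVP//B3LYP-D3(BJ)/def2-SVP in the gas phase. Next stands a barrier of 11.1 kcal/mol in enthalpy above the separated molecules at ωB97M-V/def2-TZVP//B3LYP-D3(BJ)/def2-SVP in the gas phase. The harmonic treatment of free energy then yields a barrier of 23.0 kcal/mol in free energy (harmonic, 1 atm) above the separated molecules at ωB97M-V/def2-TZVP//B3LYP-D3(BJ)/def2-SVP in the gas phase. Going from electronic energy to free energy (harmonic, 1 atm) at B3LYP-D3(BJ)/def2-SVP in the gas phase raises the barrier, counted from the separated molecules, by 12.8 kcal/mol.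

The treatment of low modes after Grimme gives each vibration an entropy between that of a harmonic oscillator and that of a free rotor, closer to the rotor the softer the vibration, while zero-point energy and enthalpy stay harmonic. With that treatment, the computed value is a barrier of 24.3 kcal/mol in free energy (low modes after Grimme, 1 atm) above the separated molecules at ωB97M-V/def2-TZVP//B3LYP-D3(BJ)/def2-SVP in the gas phase. The remaining choice is the standard state, and the harmonic treatment there gives a barrier of 21.1 kcal/mol in free energy (harmonic, 1 M) above the separated molecules at ωB97M-V/def2-TZVP//B3LYP-D3(BJ)/def2-SVP in the gas phase. The ladder ends with a barrier of 22.4 kcal/mol in free energy (low modes after Grimme, 1 M) above the separated molecules at ωB97M-V/def2-TZVP//B3LYP-D3(BJ)/def2-SVP in the gas phase.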